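The forecaster saw `[CH3:7][OH:8].CCCC[C:3](C)=[O:5]>>[CH2:7]=[O:8].CCCC[C@H:3](C)[OH:5]` and thought of an expensive exchange between two neutral molecules.

The step drawn here, read from left to right, is an uncatalysed transfer of two hydrogens from an alcohol to a carbonyl group. Partner A is `[CH3:7][OH:8]`, which bears H7, C7, O8 and H8, and partner B is `CCCC[C:3](C)=[O:5]`, which bears C3 and O5.

Four bonds are drawn as changing: H7-C7 and O8-H8 break, while H7-C3 and H8-O5 form. C7-O8 rises to a double bond and C3-O5 drops to a single bond. C3 carries a methyl group and a butyl chain.

Which end of the path should lie higher? The forecaster reasoned that oxidising partner A should cost more than reducing partner B regains. It argued that the new carbonyl group should be unstabilized, while the carbonyl group of partner B should enjoy its two alkyl groups. It concluded that the product side should be the higher end.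

How high should the barrier be? The forecaster judged a neutral cyclic transfer expensive without any acid, base or metal to help. It reasoned that the two alkyl groups on C3 should make that carbon a poorer hydride acceptor and push the barrier up further. The forecaster guessed a figure for the climb above the complex on those grounds.

Where should H8 stand at the saddle point? The forecaster pictured H8 roughly midway between O8 and O5, slightly past the midpoint. It reasoned that the higher product side should carry H8 along, and that the proton transfer should lead the hydride transfer. The forecaster guessed a length for each of the two bonds to H8.

What should the transition state look like as a whole? The forecaster concluded that it should be late, shifted toward the product side.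

Now the calculation, and the height of the climb. What follows is electronic energy at PBE0-D3(BJ)/def2-SVP on geometries from B3LYP-D3(BJ)/def2-SVP in the gas phase wherever nothing else is named, with each barrier counted from the complex of the two partners. Measured from the separated molecules, the calculation has a barrier in electronic energy above the separated molecules at B3LYP-D3(BJ)/def2-SVP in the gas phase that comes to 24.4 kcal/mol. From the complex, the climb appears as a barrier in electronic energy above the complex of the two partners at PBE0-D3(BJ)/def2-SVP//B3LYP-D3(BJ)/def2-SVP in the gas phase that comes to 32.8 kcal/mol. The blind forecast of 40.0 kcal/mol for the barrier in electronic energy above the complex of the two partners at PBE0-D3(BJ)/def2-SVP//B3LYP-D3(BJ)/def2-SVP in the gas phase came out 7.2 kcal/mol too high.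

What does the whole step cost between its two ends? The path carries a reaction energy in electronic energy between the minima at the two ends of the path at PBE0-D3(BJ)/def2-SVP//B3LYP-D3(BJ)/def2-SVP in the gas phase that comes to 12.2 kcal/mol.

What does each partner pay to reach the saddle point? The electronic distortion energy of partner A at B3LYP-D3(BJ)/def2-SVP in the gas phase, 54.6 kcal/mol, is larger than that of partner B, 18.3 kcal/mol. Set against this stands an electronic interaction energy of -48.6 kcal/mol between the two distorted partners at the transition state at B3LYP-D3(BJ)/def2-SVP in the gas phase.

Where does H8 stand? The optimised path starts from O8-H8 at 0.97 Å at the reactant end of the path and reaches O8-H8 at 1.25 Å at the transition state. The forecast of 1.22 Å for O8-H8 came out 0.03 Å too short, which counts as a hit.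

On the other side of H8, the saddle point has H8-O5 at 1.14 Å. The forecast of 1.20 Å for H8-O5 came out 0.06 Å too long, which counts as a hit.

And H7, between the two carbons? The computed structure shows H7-C7 at 1.34 Å and H7-C3 at 1.35 Å.

Bond orders are Wiberg bond orders in the IAO basis and charges are IAO charges, at B3LYP-D3(BJ)/def2-SVP. Which way does charge travel? Partner A has given up 0.17 e of charge at the transition state, and partner B has taken up 0.17 e of charge at the transition state. Between the frontier orbitals, the gap from the HOMO of partner A to the LUMO of partner B at B3LYP-D3(BJ)/def2-SVP, 6.9 eV, is smaller than the gap from the HOMO of partner B to the LUMO of partner A at B3LYP-D3(BJ)/def2-SVP, 8.2 eV.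

What has become of the two carbon-oxygen bonds at the saddle point? They stand at a bond order of 1.36 for C7-O8 at the transition state and a bond order of 1.26 for C3-O5.

How far along is the exchange at the saddle point? O8-H8 stands at 56% of its change in bond order, and H8-O5 stands at 56% of its change in bond order. On the carbon side, H7-C7 stands at 49% of its change in bond order, and H7-C3 stands at 48% of its change in bond order. The four forming and breaking bonds have made 52% of their change in bond order on average, with a synchronicity of 0.95 at the transition state. Along the path the bonds change in one stage. The blind forecast that the transition state would be late does not hold: the transition state is central. With the geometries unchanged, a better level, ωB97M-V/def2-TZVP, gives this step a barrier of 39.9 kcal/mol above the complex of the two partners.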